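`C[C@@H:3]1[O:2][CH:7]=[C:1]1c1ncco1`

A methyl group and a hydrogen sit on C3, and an oxazole ring sits on C1, in the step `C[C@@H:3]1[O:2][CH:7]=[C:1]1c1ncco1>>C/[CH:3]=[C:1](/c1ncco1)[CH:7]=[O:2]`. The oxazole is joined through the carbon between its nitrogen and its oxygen. The reactant holds a four-membered ring of three carbons and one oxygen. Within that ring, O2 stands between C3 and C7, C7 carries one hydrogen, and C3 is the stereocentre as drawn. The step drawn here, read from left to right, is a four-electron ring opening of a 2H-oxete. Read from the drawing, O2-C3 breaks, O2-C7 rises to a double bond, C1-C3 rises to a double bond, and C7-C1 drops to a single bond. The methyl group thus ends on an alkene carbon, and the oxazole ring ends on the other carbon of that alkene, next to an aldehyde group.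

What is open can be put as questions. How long is the breaking bond at the saddle point? How far have the four bonds moved by then? Does charge gather on the oxygen as it leaves C3? Where on the path does the saddle point lie, and how high is it?

The optimised structures have O2-C3 at 1.49 Å at the reactant end of the path and O2-C3 at 2.05 Å at the transition state. The bond orders are of Wiberg's kind, in the IAO basis and the charges are IAO charges, at B3LYP-D3(BJ)/def2-SVP. The breaking bond has a bond order of 0.46 for O2-C3 at the transition state, and O2-C3 stands at 52% of its change in bond order. For the remaining three bonds, the same structure has a bond order of 1.45 for O2-C7, a bond order of 1.19 for C1-C3 and a bond order of 1.38 for C7-C1.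

On the charge question, the calculation places O2 with a charge of -0.36 e at the reactant end of the path and O2 with a charge of -0.41 e at the transition state. Its partner in the breaking bond appears as C3 with a charge of 0.13 e at the reactant end of the path and C3 with a charge of 0.13 e at the transition state.

As for the shape of the path, the saddle point is central, and the path runs in one stage.

Now the energies. Barriers are counted from the minimum at the reactant end of the path; unless something else is named they are given in free energy (low modes after Grimme, 1 M), in the gas phase, at ωB97M-V/def2-TZVP//B3LYP-D3(BJ)/def2-SVP. The climb to the saddle point comes out as a 28.6 kcal/mol barrier in free energy (low modes after Grimme, 1 M) above the minimum at the reactant end of the path at ωB97M-V/def2-TZVP//B3LYP-D3(BJ)/def2-SVP in the gas phase. The step ends at the product `C/C=C(\C=O)c1ncco1`, with a reaction energy in free energy (low modes after Grimme, 1 M) between the minima at the two ends of the path at ωB97M-V/def2-TZVP//B3LYP-D3(BJ)/def2-SVP in the gas phase that comes to -22.0 kcal/mol.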